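`COC(OC)[C@:7]1(C(F)(F)F)[CH2:1][C:3](=O)[O:5]1`

Two bonds have to break, C1-C3 and C7-O5, in `COC(OC)[C@:7]1(C(F)(F)F)[CH2:1][C:3](=O)[O:5]1>>COC(OC)[C:7](C(F)(F)F)=[CH2:1].O=[C:3]=[O:5]`. The step drawn here, read from left to right, is a loss of carbon dioxide from a beta-lactone ([2+2] cycloreversion to an alkene). What do you have on the reactant side? A four-membered ring, running from C7 to C1, from C1 to C3, from C3 to O5 and from O5 back to C7. C3 is the carbonyl carbon of the lactone, with a doubly bonded oxygen outside the ring, and C1 is a methylene carbon with two hydrogens. What sits at C7? Four partners: O5, C1, a trifluoromethyl group and a dimethoxymethyl group, whose carbon bears one hydrogen and two methoxy groups. The drawing marks C7 as a stereocentre. And what do you have on the product side? Two separate molecules. Which bonds are new there? No atom gains a new partner; two bonds between old partners change instead. In the alkene, C1-C7 rises to a double bond, which makes C1 a methylene end and leaves C7 with three partners and no stereo mark. In carbon dioxide, O5-C3 rises to a double bond, and C3 carries two doubly bonded oxygens. The two levels differ in how the energy is computed, not in the structures: the geometries are those of B3LYP-D3(BJ)/def2-SVP; the comparison is of electronic energies in the gas phase; each reaction energy is taken between the separate, relaxed molecules of the two sides. From B3LYP/def2-SVP to B3LYP-D3(BJ)/def2-SVP this step's reaction energy goes from -12.4 kcal/mol to -8.6 kcal/mol: the reaction energy shifts by +3.8 kcal/mol. In this class, with 172 steps counted, the median shift is +4.2 kcal/mol, with eight of ten between +3.4 kcal/mol and +4.8 kcal/mol; this step is among those counted and lies inside that span. For a further step in this class, the class's rule gives that step's reaction energy at B3LYP-D3(BJ)/def2-SVP as the one at B3LYP/def2-SVP plus 4.2 kcal/mol, with a margin of 0.8 kcal/mol, as far as that span reaches from the median; the margin is on the shift between the two levels alone, not on how accurate either level is. Applied to this step, the rule turns -12.4 kcal/mol into -8.2 kcal/mol (plus 4.2 kcal/mol), against -8.6 kcal/mol at B3LYP-D3(BJ)/def2-SVP, a gap of 0.4 kcal/mol, inside the margin.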